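The question is how high the barrier of the step `C[C:1](=[CH2:2])[C:4](F)=[CH2:6].Fc1cc(F)cc([CH:8]=[O:5])c1>>C[C:1]1=[C:4](F)[CH2:6][O:5][C@@H:8](c2cc(F)cc(F)c2)[CH2:2]1` stands, how long its two new bonds are at the saddle point and what that saddle point looks like. The forecaster saw the structures, the bonds that change, the level and the medium; it saw no number of the calculation.

The step drawn here, read from left to right, is a hetero-Diels-Alder reaction of a diene with a heterodienophile.

Partner A is `[CH2:2]=[C:1](C)[C:4](=[CH2:6])F`, which bears C1, C2, C4 and C6, and partner B is `[O:5]=[CH:8]c1cc(F)cc(F)c1`, which bears O5 and C8. C2 and C6 are the two methylene ends of partner A. C1 carries the methyl group and is joined to C2 and C4. C4 carries the fluorine and is joined to C6. In partner B, C8 is the carbonyl carbon, bonded to O5 and carrying the difluorophenyl ring. Two bonds form, C2-C8 and C6-O5, and a ring of six atoms closes in the drawn product. In that ring O5 stands between C6 and C8, and the double bond joins the atoms with the methyl group and the fluorine. C1-C4 rises to a double bond, while C2-C1, C4-C6 and C8-O5 each drop to a single bond.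

The forecaster reasoned that an aldehyde would be a reluctant partner with no catalyst present. It expected the two ring fluorines to make the carbonyl more electrophilic, and it expected the methyl group on C1 to donate into the diene. The forecaster thought that the fluorine on C4 would do little to the reacting ends of the diene. From these points the forecaster inferred one figure for the barrier. The forecaster reasoned that the nucleophilic end C2 would bond to the electrophilic carbonyl carbon C8 ahead of the other closure. It expected C6-O5 to trail with the oxygen lone pairs only beginning to engage. The forecaster guessed a length for each of the two bonds on that reasoning. The forecaster concluded that one advanced bond and one weak bond would make a central transition state.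

The lengths of the new bonds are the first thing to look up in the calculation. The optimised structure has C2-C8 measuring 2.08 Å at the transition state. The forecast of 2.05 Å for C2-C8 is 0.03 Å shorter than the calculated value and counts as a hit. The same structure has C6-O5 measuring 1.96 Å. The forecast of 2.45 Å for C6-O5 is 0.49 Å longer than the calculated value. For scale, the ring of the product has C2-C8 measuring 1.54 Å at the product end of the path and C6-O5 measuring 1.41 Å.

Bond orders come next. Charges are IAO charges and bond orders are Wiberg bond orders in the IAO basis, at B3LYP-D3(BJ)/def2-SVP. The new bonds show a bond order of 0.46 for C2-C8 at the transition state and a bond order of 0.41 for C6-O5. C2-C8 stands at 47% of its change in bond order, and C6-O5 stands at 42% of its change in bond order. On average the two forming bonds stand at 44% of their change in bond order. The bonds of the two partners can be read at the same point. The saddle point has a bond order of 1.36 for C1-C4, a bond order of 1.38 for C2-C1 and a bond order of 1.40 for C4-C6. The carbonyl bond has a bond order of 1.39 for C8-O5. Along the path C2-C8 and C6-O5 change together, and along the path the bonds change in one stage. On the look of the saddle point, the blind forecast that the transition state would be central holds: the saddle point is central.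

Charge is the next thing to read. Between the partners, partner A has given up 0.24 e of charge at the transition state, and partner B has taken up 0.24 e of charge at the transition state. At one diene end the calculation places a charge of -0.30 e on C2 at the reactant end of the path beside a charge of -0.29 e on C2 at the transition state. The other diene end has a charge of -0.34 e on C6 at the reactant end of the path beside a charge of -0.16 e on C6 at the transition state. The carbonyl carbon has a charge of 0.26 e on C8 at the reactant end of the path beside a charge of 0.14 e on C8 at the transition state. The carbonyl oxygen has a charge of -0.38 e on O5 at the reactant end of the path beside a charge of -0.43 e on O5 at the transition state.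

The remaining question is the energy. Here the level is ωB97M-V/def2-TZVP//B3LYP-D3(BJ)/def2-SVP in the gas phase, energies are told in electronic energy and a barrier is measured from the separated molecules, save where something else is named. The transition state computed for this step is the exo one. Across the whole step the calculation gives a reaction energy of -24.8 kcal/mol at ωB97M-V/def2-TZVP//B3LYP-D3(BJ)/def2-SVP in the gas phase, in electronic energy, between the separate, relaxed molecules of the two sides. The climb to the saddle point splits into distortion and interaction. The electronic distortion energy of partner B at B3LYP-D3(BJ)/def2-SVP in the gas phase, 13.5 kcal/mol, is smaller than that of partner A, 28.3 kcal/mol. The 28.3 kcal/mol of electronic energy to distort partner A, the 13.5 kcal/mol of electronic energy to distort partner B and the electronic interaction energy of -19.5 kcal/mol between them add up to the barrier of 22.3 kcal/mol in electronic energy above the separated molecules at B3LYP-D3(BJ)/def2-SVP in the gas phase. The reference figure for the step is a 27.8 kcal/mol barrier at ωB97M-V/def2-TZVP//B3LYP-D3(BJ)/def2-SVP in the gas phase, in electronic energy, above the separated molecules. The blind forecast of 26.0 kcal/mol for the barrier in electronic energy above the separated molecules at ωB97M-V/def2-TZVP//B3LYP-D3(BJ)/def2-SVP in the gas phase lies 1.8 kcal/mol under the calculated value and counts as a hit.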